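Question: for the step `C[C@@H:2]1O[C:6](N)=[CH:3][C:5]1=[O:7]>>C[C@@H:2]1O[C@@:6]1(N)[CH:3]=[C:5]=[O:7]`, how high is the barrier, how long are the two changing carbon-carbon bonds at the saddle point, and where on the path does the transition state lie?

The forecaster reasoned that the amino group on C6, the ring double bond and the ketone at C5 make up a stabilising conjugated unit that would have to be taken apart. It reasoned further that the product should be costly on two counts, a three-membered ring and a cumulated ketene. The step was therefore expected to run strongly uphill, and the forecaster concluded that the transition state would be late and would look like the product. For the barrier, the forecaster thought that the ring oxygen and the methyl group on C2 could help the migrating carbon carry some positive character. It reasoned also that the amino group should direct the migration toward C6, but that the nitrogen would resist the pyramidalisation of C6. Contracting a five-membered ring to a three-membered one was expected to add to the cost, and the forecaster judged that no medium would help. From a late transition state the forecaster inferred that the breaking bond should already be stretched and that the forming bond should be approaching its length in the product.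

Now the structures themselves. In the reactant `C[C@@H:2]1O[C:6](N)=[CH:3][C:5]1=[O:7]`, C2 carries the methyl group and the ring oxygen and is bonded to the ketone carbon C5. In the product `C[C@@H:2]1O[C@@:6]1(N)[CH:3]=[C:5]=[O:7]`, C2 sits in a three-membered ring with that oxygen and C6, and C5 stands outside the ring. C2-C5 breaks and C2-C6 forms. The reacting atoms C2, C5, C3 and C6 form a ring of four atoms at the transition state, and the path runs in one stage.

The geometry comes next. The bond to be broken starts with C2-C5 measuring 1.55 Å at the reactant end of the path, and the optimised saddle point has C2-C5 measuring 2.21 Å at the transition state. The forecast of 2.15 Å for C2-C5 came out 0.06 Å too short, which counts as a hit. The new bond shows C2-C6 measuring 1.83 Å, on its way to C2-C6 measuring 1.49 Å at the product end of the path. For this distance, the blind forecast of 1.85 Å for C2-C6 at the transition state came out 0.02 Å too long, which counts as a hit.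

How far each bond has changed is read from bond orders; the charges are IAO charges and the bond orders are of Wiberg's kind, in the IAO basis, at B3LYP-D3(BJ)/def2-SVP. The calculation finds that C2-C5 stands at 70% of its change in bond order at the transition state and that C2-C6 stands at 47% of its change in bond order. Over both, the two forming and breaking bonds have made 58% of their change in bond order on average, with a synchronicity of 0.80 at the transition state. On the place of the saddle point along the path, the blind forecast that the transition state would be late does not hold: the transition state is central.

The energies remain, and their convention is this: barriers are counted from the minimum at the reactant end of the path; unless something else is named they are given in electronic energy, in the gas phase, at ωB97M-V/def2-TZVP//B3LYP-D3(BJ)/def2-SVP. The two minima are separated by a 44.1 kcal/mol reaction energy in electronic energy between the minima at the two ends of the path at ωB97M-V/def2-TZVP//B3LYP-D3(BJ)/def2-SVP in the gas phase. The climb to the saddle point comes out as a barrier of 76.6 kcal/mol in electronic energy above the minimum at the reactant end of the path at ωB97M-V/def2-TZVP//B3LYP-D3(BJ)/def2-SVP in the gas phase. The blind forecast of 48.0 kcal/mol for the barrier in electronic energy above the minimum at the reactant end of the path at ωB97M-V/def2-TZVP//B3LYP-D3(BJ)/def2-SVP in the gas phase came out 28.6 kcal/mol too low.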